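What does the transition state of this ring closure look like, and how high is its barrier?

Let us begin with what the forecaster could see, and what it could not. It had the structures and the list of changing bonds in front of it, and it had no number from any calculation. Look at the structures with the same eyes: `[H]/N=[C:8](/C/[C:3](O)=[N:4]/C)[O:6]N>>[H]/N=[C:8]1/C[C:3](O)([O:6]N)[N:4]1C`.

Take the left side first. C8 is bonded to O6, whose other neighbour is an amino nitrogen, and C8 also has a double bond to a nitrogen bearing one hydrogen. A single methylene carbon links C8 to C3. C3 carries a hydroxyl group and a double bond to N4, and N4 bears a methyl group. On the right side, C8 and C3 are both bonded to N4, and with the methylene carbon they make a four-membered ring. C3 now holds the hydroxyl group and O6, and C8 keeps its double bond to the outer nitrogen. Two bonds form, C8-N4 and C3-O6. One bond breaks, C8-O6. C3-N4 drops to a single bond.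

Now the forecast. The forecaster reasoned that O6 must pass through a compact bridging arrangement between C8 and C3. It expected the new four-membered ring to add its own cost on top. It thought that giving up the unsaturation at C3 would be a further expense. The forecaster judged that the aminooxy group would leave reasonably well. It also judged that the methylated nitrogen would be a competent nucleophile. Those two points should keep the barrier short of prohibitive. The forecaster inferred a figure for the barrier from this balance. The forecaster pictured the two partial bonds to O6 stretched about equally. It expected C8-O6 to be stretched a good way and C3-O6 to be formed to a large degree. The saddle point should resemble the product, and the forecaster concluded that it would stand late on the path.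

Let us turn to the calculation, beginning with the height of the step. Energies are given in electronic energy at ωB97M-V/def2-TZVP//B3LYP-D3(BJ)/def2-SVP in the gas phase, unless something else is named, and a barrier is counted from the minimum at the reactant end of the path. Now the climb itself, at three levels. The barrier in electronic energy above the minimum at the reactant end of the path in the gas phase, always with the saddle point and the minima on both sides as optimised at B3LYP-D3(BJ)/def2-SVP, comes to 72.4 kcal/mol at B3LYP-D3(BJ)/def2-SVP, 75.9 kcal/mol at M06-2X/def2-TZVP and 73.4 kcal/mol at ωB97M-V/def2-TZVP. The blind forecast of 52.0 kcal/mol for the barrier in electronic energy above the minimum at the reactant end of the path at ωB97M-V/def2-TZVP//B3LYP-D3(BJ)/def2-SVP in the gas phase lies 21.4 kcal/mol under the calculated value. Between the two ends of the step stands a 5.9 kcal/mol reaction energy in electronic energy between the minima at the two ends of the path at ωB97M-V/def2-TZVP//B3LYP-D3(BJ)/def2-SVP in the gas phase.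

Next come the distances around O6. For its new contact the optimised structures give C3-O6 measuring 1.42 Å at the product end of the path and C3-O6 measuring 2.42 Å at the transition state. The forecast of 2.00 Å for C3-O6 is 0.42 Å shorter than the calculated value. For its old contact they give C8-O6 measuring 1.37 Å at the reactant end of the path and C8-O6 measuring 2.00 Å at the transition state. The forecast of 1.95 Å for C8-O6 is 0.05 Å shorter than the calculated value and counts as a hit. Side by side, C8-O6 at the transition state, 2.00 Å, is shorter than C3-O6, 2.42 Å. The two partial bonds to O6 are thus stretched less equally than the forecaster pictured. The third bond closes the ring, and the structures give C8-N4 measuring 1.39 Å at the product end of the path and C8-N4 measuring 1.53 Å at the transition state.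

How far has each bond come by that point? By bond order is meant the Wiberg bond order in the IAO basis, by charge the IAO charge, at B3LYP-D3(BJ)/def2-SVP. The three bonds on the list carry C8-N4 with a bond order of 0.83 at the transition state, C8-O6 with a bond order of 0.32 and C3-O6 with a bond order of 0.11. The old double bond appears as C3-N4 with a bond order of 1.45. Two atoms deserve a look as well. The oxygen appears as O6 with a charge of -0.28 e at the reactant end of the path and O6 with a charge of -0.59 e at the transition state. The ring nitrogen appears as N4 with a charge of -0.34 e at the reactant end of the path and N4 with a charge of -0.12 e at the transition state.

Now put the bonds on a common scale. C8-N4 stands at 75% of its change in bond order. C8-O6 stands at 69% of its change in bond order. C3-O6 stands at 12% of its change in bond order. Along the path C8-N4 changes before C3-O6, and along the path C3-O6 lags behind C8-O6. Along the path the bonds change in one stage. The three forming and breaking bonds have made 52% of their change in bond order on average at the transition state. The blind forecast that the transition state would be late does not hold: the saddle point is central.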